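How high a barrier stands between the two ends of this drawing, `FC(F)(F)O[CH2:8][C:3][Cl:1]>>FC(F)(F)O/[CH:8]=[CH:3]\[Cl:1]`?

As drawn, from left to right, this step is a 1,2-shift of hydrogen in a singlet carbene.

Let us read the left side slowly. C3 carries Cl1 and one bond to C8, and nothing else. C8 carries the oxygen of the trifluoromethoxy group, a hydrogen that stays, and a hydrogen that moves, which we call H8. On the right side the former H8 sits on C3, and C8-C3 is drawn double. So H8-C3 forms and H8-C8 breaks, while C8-C3 rises to a double bond.

Three things are open on the board. We count progress in bond orders, and by bond order is meant the Wiberg bond order in the IAO basis, by charge the IAO charge, at B3LYP-D3(BJ)/def2-SVP. How stretched are the two bonds to H8 at the transition state? Has one of them come further than the other? And which carbon gathers electrons as the hydrogen crosses?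

We start with the lengths. The two anchors for these bonds are an H8-C8 distance of 1.11 Å at the reactant end of the path and an H8-C3 distance of 1.09 Å at the product end of the path. The transition state itself has H8-C3 at 1.40 Å and H8-C8 at 1.27 Å at the transition state, and the optimised structure there carries a single imaginary frequency of 1052i cm-1.

Now we turn to how far each bond has come. At this structure the calculation has a bond order of 0.37 for H8-C3 at the transition state, a bond order of 0.52 for H8-C8 and a bond order of 1.41 for C8-C3. C3-Cl1 is drawn single on both sides, and the computed structure has a bond order of 1.15 for C3-Cl1. H8-C3 has made 38% of its change in bond order, and H8-C8 has made 42% of its change in bond order. At the transition state, H8-C8 and H8-C3 are about equally far along, with a synchronicity of 0.95 at the transition state.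

Where between reactant and product does this put us? The saddle point is early, and the path runs in one stage.

Next, the electrons, and we look at each carbon at both points. For the receiving carbon we have C3 with a charge of -0.16 e at the reactant end of the path and C3 with a charge of -0.26 e at the transition state. For the carbon giving up the hydrogen we have C8 with a charge of -0.09 e at the reactant end of the path and C8 with a charge of 0.01 e at the transition state.

That brings us back to the height, and we fix our terms for energies: unless something else is named, an energy here is an electronic energy at B3LYP-D3(BJ)/def2-TZVP on geometries from B3LYP-D3(BJ)/def2-SVP in the gas phase, and a barrier is counted from the minimum at the reactant end of the path. The calculation arrives at a 10.1 kcal/mol barrier in electronic energy above the minimum at the reactant end of the path at B3LYP-D3(BJ)/def2-TZVP//B3LYP-D3(BJ)/def2-SVP in the gas phase.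

Where does the step end? The two ends are separated by a reaction energy in electronic energy between the minima at the two ends of the path at B3LYP-D3(BJ)/def2-TZVP//B3LYP-D3(BJ)/def2-SVP in the gas phase that comes to -58.1 kcal/mol.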